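The bonds to be made and changed are named by atom labels in `CC[N+:4](=[CH2:9])[O-:7].FC(F)(F)[N:5]=[CH2:3]>>CC[N:4]1[CH2:9][CH2:3][N:5](C(F)(F)F)[O:7]1`: C9-C3 and O7-N5 form, and C9-N4 and C3-N5 each drops to a single bond. As drawn, from left to right, this step is a 1,3-dipolar cycloaddition of a nitrone to an imine. This way round is one of two ways in which these two partners could add; calculation alone does not settle which way such partners take in an experiment. The nitrone `CC[N+:4](=[CH2:9])[O-:7]` is a neutral molecule with two formal charges: N4 bears the positive one and its oxygen, O7, the negative one. N4 also carries an ethyl group and is double-bonded to C9, a methylene carbon with two hydrogens and no other substituent. The imine `FC(F)(F)[N:5]=[CH2:3]` has a methylene carbon of the same kind, C3, double-bonded to N5, and N5 carries the trifluoromethyl group. The reacting ends of the nitrone are C9 and O7; those of the imine are C3 and N5. The product `CC[N:4]1[CH2:9][CH2:3][N:5](C(F)(F)F)[O:7]1` is a saturated five-membered ring of three heteroatoms and two carbons, with no formal charge on any atom. Its ring atoms run O7, N4, C9, C3, N5 and back to O7, placing the oxygen between the two nitrogens. In this ring N4 has three single bonds, and O7 has two. Electronic energies in the gas phase are used throughout; reaction energies are differences between the separate, relaxed molecules of the two sides; the geometries come from B3LYP-D3(BJ)/def2-SVP and stay the same at both levels. This step's reaction energy is 5.3 kcal/mol at B3LYP/def2-SVP and -0.8 kcal/mol at B3LYP-D3(BJ)/def2-SVP, a shift of -6.1 kcal/mol; the reaction energy's sign turns between the two levels. In this class, with 73 steps counted, the shift has its median at -7.5 kcal/mol; -8.5 kcal/mol to -6.2 kcal/mol holds eight of ten; this step, not one of those counted, lies over that span. As to a further step of the class, the reaction energy at B3LYP-D3(BJ)/def2-SVP is estimated as the one at B3LYP/def2-SVP less 7.5 kcal/mol; the margin is 1.3 kcal/mol (how far the span above reaches from its median); it is the shift's spread that the margin measures: how near either level comes to the true value is another matter. Applied to this step, the rule turns 5.3 kcal/mol into -2.2 kcal/mol (less 7.5 kcal/mol), against -0.8 kcal/mol at B3LYP-D3(BJ)/def2-SVP, a gap of 1.4 kcal/mol, outside the margin.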